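A: The forecaster could see the structures and the bonds that change, and it could see no number from the calculation. The step as drawn is `C[C:11]1=[C:4](c2ccccc2)[C@@:1]2(F)[C:10](=O)[O:8][C@@H:9]1[CH:3]=[CH:6]2>>O=[C:10]=[O:8].C[c:11]1[cH:9][cH:3][cH:6][c:1](F)[c:4]1-c1ccccc1`.

B: Walk me through the drawing.

A: The six-membered carbocycle runs C1, C4, C11, C9, C3, C6. C1 carries the fluorine, C4 the phenyl group and C11 the methyl group. An ester bridge spans the ring: C10 is its carbonyl carbon, bonded to C1, and O8 links C10 to C9.

B: And what changes?

A: C1-C10 and C9-O8 break. Carbon dioxide leaves, and the carbocycle remains as a benzene ring with the phenyl group on C4 between the fluorine and the methyl group.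

A: As drawn, from left to right, this step is a retro-Diels-Alder loss of carbon dioxide from the bicyclic adduct of a 2-pyrone and an alkyne.

B: What did the forecaster make of that change?

A: The forecaster reasoned that turning a bicyclic ester into carbon dioxide and a benzene ring would release a great deal of energy. It expected the transition state to come early, with both breaking bonds only part of the way to rupture.

B: Which bond did it expect to stretch further?

A: The forecaster argued that stretching C9-O8 would place positive character on an allylic C9 helped by the methyl group. It thought the departing oxygen would carry negative charge comfortably. The forecaster reasoned that stretching C1-C10 would build positive character beside the fluorine, which would offer only weak help, but it probably mistook the polarity, since loss of carbon dioxide normally leaves that bond's electrons with the ring carbon. It expected C9-O8 to end up the longer of the two at the transition state.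

B: And the barrier?

A: The forecaster assumed the substituents would bring no strong donor help to the forming ring, and it guessed a figure for the barrier from there.

B: Now the calculation. Energies to begin with.

A: As for the conventions, what follows is enthalpy at PBE0-D3(BJ)/def2-SVP on geometries from B3LYP-D3(BJ)/def2-SVP in the gas phase wherever nothing else is named, with each barrier counted from the reactant at its lowest located minimum. The step comes with a reaction energy in enthalpy between the separate, relaxed molecules of the two sides at PBE0-D3(BJ)/def2-SVP//B3LYP-D3(BJ)/def2-SVP in the gas phase that comes to -41.6 kcal/mol.

B: Is there a proper saddle point, and how high does it stand?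

A: The saddle point has a single imaginary frequency of 590i cm-1. Of the stretching of the two breaking bonds in the imaginary mode, C1-C10 makes up 47%. The climb comes out as a 17.1 kcal/mol barrier in enthalpy above the reactant at its lowest located minimum at PBE0-D3(BJ)/def2-SVP//B3LYP-D3(BJ)/def2-SVP in the gas phase. The blind forecast of 27.0 kcal/mol for the barrier in enthalpy above the reactant at its lowest located minimum at PBE0-D3(BJ)/def2-SVP//B3LYP-D3(BJ)/def2-SVP in the gas phase was 9.9 kcal/mol too high.

B: What about the geometry of the two breaking bonds?

A: The carbon-carbon bond shows C1-C10 at 1.56 Å at the reactant end of the path and C1-C10 at 1.76 Å at the transition state. The forecast of 2.05 Å for C1-C10 was 0.29 Å too long. The carbon-oxygen bond shows C9-O8 at 1.47 Å at the reactant end of the path and C9-O8 at 1.92 Å at the transition state. The forecast of 2.15 Å for C9-O8 was 0.23 Å too long.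

B: How far has the electronic change gone at that point?

A: On the definitions, the charges are IAO charges and the bond orders are of Wiberg's kind, in the IAO basis, at B3LYP-D3(BJ)/def2-SVP. The carbocycle has a C6-C3 bond order of 1.70 at the transition state and a C4-C11 bond order of 1.62. Its other ring bonds include a C3-C9 bond order of 1.17 and a C9-C11 bond order of 1.15. The departing unit has an O8-C10 bond order of 1.40.

B: And the two bonds that break?

A: They stand at a C1-C10 bond order of 0.62 and a C9-O8 bond order of 0.45. C1-C10 has covered 29% of the way to its product bond order, and C9-O8 has covered 50% of the way to its product bond order. The two breaking bonds have made 39% of their change in bond order on average. The blind forecast that the transition state would be early holds: this is an early transition state.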